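`C#C/[C:9](C)=[CH:6]\[NH:4]C(=C)N`

The bonds in question are N4-C9 and C9-C6, in the step `C#C/[C:9](C)=[CH:6]\[NH:4]C(=C)N>>C#C[C@:9]1(C)[CH-:6][N@@H+:4]1C(=C)N`. A class here gathers steps in which the same bonds change; in this step a carbon-nitrogen bond forms and a carbon-carbon double bond becomes a single bond; its fellow members are steps that start from one molecule, from a public data set, recomputed here. The class takes in which changing bonds share an atom and leaves out all else in a structure; in size the members go up to 10 non-hydrogen atoms.

The reactant is an open chain with no ring and no formal charge. Its carbon-carbon double bond joins C9 to C6. C9 carries a methyl group and an ethynyl group, whose triple bond stands one atom away from C9. C6 carries one hydrogen and is joined by a single bond to N4. N4 carries one hydrogen and a further carbon substituent, and that carbon bears an amino group and a terminal methylene attached by a double bond. N4 and C9 are linked through C6 alone in the reactant. In the step, N4-C9 forms, a new bond from the nitrogen to the carbon that holds the methyl and ethynyl groups, and C9-C6 drops to a single bond. The drawing shows no bond that breaks. The product holds a new three-membered ring of N4, C6 and C9. N4 now bears a formal positive charge beside its hydrogen and three bonds to carbon, C6 bears a formal negative charge beside its one hydrogen, and C9 is a drawn stereocentre, as is N4.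

Gas phase, electronic energies, barriers from the minimum at the reactant end of the path; the geometries come from B3LYP-D3(BJ)/def2-SVP. The barrier of this step: 82.5 kcal/mol at M06-2X/def2-TZVP; 81.6 kcal/mol at ωB97M-V/def2-TZVP; the move, -0.9 kcal/mol. Over 96 steps of the class, computed alike, that change has a median of -1.2 kcal/mol; its middle eight tenths run from -2.0 kcal/mol to 0.0 kcal/mol: this step lies inside that span. What carries over to a next step computed alike is the barrier at M06-2X/def2-TZVP plus the class's median, with an allowance of 1.2 kcal/mol, as an estimate of the barrier at ωB97M-V/def2-TZVP: in the class itself that held for eight of ten or more of the steps. On this step itself the barrier at M06-2X/def2-TZVP lies 0.9 kcal/mol from the one at ωB97M-V/def2-TZVP; the median added brings it to 81.3 kcal/mol, 0.3 kcal/mol away: within the allowance. The 96 steps counted include this step.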